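`C[C:6](C)=[CH:7]F.Fc1cc(F)cc([C:1](=[O:10])[O:5][OH:8])c1>>C[C:6]1(C)[C@H:7](F)[O:8]1.Fc1cc(F)cc([C:1]([OH:10])=[O:5])c1`

`C[C:6](C)=[CH:7]Br.Fc1cc(F)cc([C:1](=[O:10])[O:5][OH:8])c1>>C[C:6]1(C)[C@H:7](Br)[O:8]1.Fc1cc(F)cc([C:1]([OH:10])=[O:5])c1`

The two reactions shown share their class: either one, taken from left to right as drawn, is an epoxidation of an alkene by a peracid (the Prilezhaev reaction).

The fluoro member and the bromo member differ in one group: C7 of the alkene bears a fluorine atom in the fluoro member and a bromine atom in the bromo member. The left-hand side of each reaction holds two molecules. The alkene has a C6-C7 double bond, with two methyl groups on C6 and, on C7, a hydrogen atom and the halogen. The peracid has a benzene ring with two fluorine atoms; this ring bears C1, which carries O10 as its carbonyl oxygen and the chain O5-O8-H8. The right-hand side also holds two molecules, an epoxide and a carboxylic acid. The ring of the epoxide has three atoms, two carbons and one oxygen. In that ring, O8 bridges C6 and C7. In the acid, C1 carries O5 as its carbonyl oxygen and O10 as its hydroxyl oxygen, with the former H8 on O10. Three bonds are new on the right-hand side: C6-O8, C7-O8 and H8-O10. Two are gone: O8-H8 and O8-O5. C6-C7 and C1-O10 each drop to a single bond, and O5-C1 rises to a double bond. The changed group sits directly on a reacting atom on both sides: on C7 as an alkene carbon on the left-hand side, and on C7 as a ring carbon of the epoxide on the right-hand side, next to C6 in each case.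

Right-hand side less left-hand side, taken between the separate, relaxed molecules of the two sides: that is either member's reaction energy; what is compared throughout is the electronic reaction energy in the gas phase; reactants and products keep the structures optimised at B3LYP-D3(BJ)/def2-SVP, at whichever level their energy is computed; two reaction energies within 1.0 kcal/mol of each other are too close to call; otherwise the more negative one is named as the lower.

The fluoro member's reaction energy at B3LYP/def2-SVP amounts to -56.8 kcal/mol, the bromo member's to -51.7 kcal/mol; the difference comes to 5.1 kcal/mol, and the lower value belongs to the fluoro member.

For the reaction energy at B3LYP-D3(BJ)/def2-SVP the calculation returns -56.8 kcal/mol for the fluoro member and -51.8 kcal/mol for the bromo member, so that the fluoro member lies 5.0 kcal/mol lower.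

Run the bromo member's reaction forwards and the fluoro member's backwards, on paper: the energy of that exchange is the bromo member's reaction energy less the fluoro member's.

The step from B3LYP/def2-SVP to B3LYP-D3(BJ)/def2-SVP changes the reaction energy of the fluoro member by 0.0 kcal/mol and that of the bromo member by -0.1 kcal/mol: the difference goes from +5.1 kcal/mol to +5.0 kcal/mol, a change of 0.1 kcal/mol.

In this class, where 570 pairs of 412 reactions are counted, a reaction energy shifts by 0.1 kcal/mol in the median, a difference by 0.1 kcal/mol (sizes only); eight in ten differences change by 0.2 kcal/mol at most; for the 315 pairs that can be ranked at B3LYP/def2-SVP, the ranking at B3LYP-D3(BJ)/def2-SVP is the same in 309, reversed in none and too close to call in 6; that count includes this pair.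

For a pair of the class that was not counted, the difference at B3LYP/def2-SVP serves as the estimate at B3LYP-D3(BJ)/def2-SVP, to within 0.2 kcal/mol eight times out of ten; in 309 of the 315 ranked pairs the lower member stays the same; single reaction energies are shifted no more than differences in this class: 0.1 kcal/mol against 0.1 kcal/mol in the median; what is measured is the change of level, not the error of either level.

For this pair the rule is off by 0.1 kcal/mol, a miss within the 0.2 kcal/mol that covers eight pairs in ten; the ranking is the same both times: the fluoro member lies lower at B3LYP/def2-SVP and at B3LYP-D3(BJ)/def2-SVP.

How often such an estimate holds was counted on some computed cases of the class; for further cases it may hold less often.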